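Which bonds change in `[Au+:3]<-1(<-[C:4](C)#[C:2]1c1c([NH:5]Cn2c3c(cccc3)[nH]c2=S)ccc(c1O)C(O)=O)<-[P:1](C)(C)c1ccccc1>>[Au:3](<-[P:1](C)(C)c1ccccc1)[C:2]1c2c([N@@H+:5](Cn3c(=S)[nH]c4ccccc43)[C:4]=1C)ccc(c2O)C(=O)O`? As drawn, C4-N5 forms, and Au3-C4 breaks. The step is the closure of a five-membered ring by a neighbouring heteroatom on a gold-bound alkyne. Arrows in the drawing mark ligand atoms that lend electrons to the metal, and arrows from neighbouring carbons stand for one side-on hold. A neural network potential named OrbMol v2 gave the structures and energies. What sits on the metal? In the starting complex Au3 bears dimethylphenylphosphine. The same gold holds the C2-C4 triple bond, with C2 on a benzene ring that bears hydroxyl and carboxyl groups. C4 carries a methyl group, and N5, on the neighbouring ring carbon, carries a methylene group leading to a benzimidazole thione.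

The forecaster saw the structures, the type of step, the method and a remark on the start, but no number. The forecaster pictured the cationic gold holding the alkyne side-on and slipping toward C2 as N5 attacked C4, with Au3-C4 stretching steadily while Au3-C2 shortened. It judged N5 a weak nucleophile, its lone pair partly spread into the ring and further drained by the carboxyl group para to it, while the methylene with its thione heterocycle added bulk. The methyl on C4 was taken to help that carbon carry positive charge but to hinder the approach a little, and the hydroxyl beside the alkyne to matter little for the electronics. It reasoned that closing the ring had to bend the alkyne along a strained line of attack, and it expected a moderate barrier and not a tiny one. It judged that a poor nitrogen that had to become an ammonium centre made for a fairly late saddle point, with Au3-C4 well stretched beyond its bonding value. It judged the charge on a protonated ring nitrogen costly in the bare cation, yet it reasoned that turning a pi bond into sigma bonds, the strongly donating vinyl gold and a contact between the ammonium nitrogen-hydrogen and the thione sulfur promised enough gain for a step slightly downhill.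

Where does the forming bond stand? At the saddle point C4-N5 is 2.09 Å, at the end 1.52 Å. The guess of 2.02 Å for C4-N5 in the transition state proved 0.07 Å too short. And the breaking bond? Au3-C4 is 2.82 Å at the saddle point, against 2.30 Å at the start and 2.97 Å at the end. The guess for Au3-C4 at the saddle, 2.62 Å, lay 0.20 Å too short. How does the gold move on C2? Au3-C2 measures 2.11 Å in the transition state, against 2.29 Å at the start and 2.06 Å at the end. At the saddle point the angle Au3-C2-C4 comes to 111°; it is 75° at the start and 121° at the end. What of the alkyne itself? C2-C4 moves from 1.22 Å at the start to 1.27 Å in the transition structure and to 1.33 Å at the end. And the phosphine? At the start Au3-P1 is 2.29 Å, at the transition state 2.28 Å, at the end 2.29 Å. The angle P1-Au3-C2 passes from 167° at the saddle point to 163° at the end. The system is a singly charged cation, treated without a counterion. OrbMol v2 approximates ωB97M-V/def2-TZVPD; a small network taught at that level on like steps corrected the electronic energies. Zero-point energy is left out of the electronic energies. Gas-phase electronic energy is meant, counted from the first minimum. The step has to cross an activation barrier of 21.0 kcal/mol. The barrier rests on a single starting conformer. For the barrier the guess stood at 15.0 kcal/mol, 6.0 kcal/mol too low. The step ends 7.9 kcal/mol above its start. The forecast of -3.0 kcal/mol for the end minus the start came out 10.9 kcal/mol too low. From the end, you face a barrier of 13.1 kcal/mol for the way back. Only this step of the cycle was calculated.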